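`N#Cc1cccc([B:7](c2cccc(C#N)c2)[CH2:2][C:8]#[N:1])c1`

Let us start with what stands on the board. B7 carries two aryl rings, each with a cyano group meta to boron, and the methylene carbon C2. C2 is bonded to C8, the nitrile carbon, and C8 is triply bonded to N1. We write the step as `N#Cc1cccc([B:7](c2cccc(C#N)c2)[CH2:2][C:8]#[N:1])c1>>N#Cc1cccc([B:7](c2cccc(C#N)c2)[N:1]=[C:8]=[CH2:2])c1`. As drawn, from left to right, this step is a 1,3 shift of boron from carbon to nitrogen in alpha-boryl nitriles. As drawn, B7-N1 forms, B7-C2 breaks, C2-C8 rises to a double bond and C8-N1 drops to a double bond.

The forecaster pictured a bridged transition state with partial bonds from B7 to both C2 and N1. The forecaster argued that the cyano groups should make boron more electron-poor and should lower the barrier somewhat. It expected the cyclic geometry and the partly disrupted triple bond to cost energy in turn.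

For the overall energy, the forecaster thought that leaving the nitrile for cumulated double bonds should cost energy. It reasoned that the new boron-nitrogen bond should pay some of this back. The forecaster concluded that these effects would nearly cancel, with the step going uphill.

How high is the climb? The level is ωB97M-V/def2-TZVP//B3LYP-D3(BJ)/def2-SVP in the gas phase, the energies are given in electronic energy and a barrier is counted from the reactant at its lowest located minimum, unless something else is named. The calculation gives a 25.2 kcal/mol barrier at ωB97M-V/def2-TZVP//B3LYP-D3(BJ)/def2-SVP in the gas phase, in electronic energy, above the reactant at its lowest located minimum. On the height of this climb, the blind forecast of 22.0 kcal/mol for the barrier in electronic energy above the reactant at its lowest located minimum at ωB97M-V/def2-TZVP//B3LYP-D3(BJ)/def2-SVP in the gas phase turned out 3.2 kcal/mol too low.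

Let us walk along the kinds of energy. Next comes a 23.9 kcal/mol barrier at ωB97M-V/def2-TZVP//B3LYP-D3(BJ)/def2-SVP in the gas phase, in electronic energy with zero-point energy, above the reactant at its lowest located minimum. Our following entry is a 23.5 kcal/mol barrier at ωB97M-V/def2-TZVP//B3LYP-D3(BJ)/def2-SVP in the gas phase, in enthalpy, above the reactant at its lowest located minimum. From there we reach a 24.8 kcal/mol barrier at ωB97M-V/def2-TZVP//B3LYP-D3(BJ)/def2-SVP in the gas phase, in free energy (harmonic, 1 atm), above the reactant at its lowest located minimum.

The treatment of low modes after Grimme gives each vibration an entropy between that of a harmonic oscillator and that of a free rotor, closer to the rotor the softer the vibration, while zero-point energy and enthalpy stay harmonic. With that treatment, and with the standard state changed as well, we write down a 24.4 kcal/mol barrier at ωB97M-V/def2-TZVP//B3LYP-D3(BJ)/def2-SVP in the gas phase, in free energy (low modes after Grimme, 1 M), above the reactant at its lowest located minimum.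

Now we keep the structures and change the method. One set of structures, the saddle point and the minima on both sides as optimised at B3LYP-D3(BJ)/def2-SVP, gives a barrier in electronic energy above the reactant at its lowest located minimum in the gas phase of 26.3 kcal/mol at B3LYP-D3(BJ)/def2-SVP, 28.0 kcal/mol at B3LYP-D3(BJ)/def2-TZVP, 23.4 kcal/mol at PBE0-D3(BJ)/def2-TZVP, 26.8 kcal/mol at ωB97X-D/def2-TZVP and 25.2 kcal/mol at ωB97M-V/def2-TZVP. One comparison goes on the board. With B3LYP-D3(BJ)/def2-SVP as the reference, PBE0-D3(BJ)/def2-TZVP//B3LYP-D3(BJ)/def2-SVP gives a barrier, counted from the reactant at its lowest located minimum, that is 2.9 kcal/mol lower, in electronic energy in the gas phase.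

One more entry closes the climb. The barrier, counted from the reactant at its lowest located minimum, rises by 2.5 kcal/mol on the way from the gas phase into a conductor-like polarizable continuum model of acetonitrile, at B3LYP-D3(BJ)/def2-SVP, in electronic energy.

Where does the step lead? We reach a -1.9 kcal/mol reaction energy at ωB97M-V/def2-TZVP//B3LYP-D3(BJ)/def2-SVP in the gas phase, in electronic energy, between the minima at the two ends of the path. The blind forecast of 4.0 kcal/mol for the reaction energy in electronic energy between the reactant and the product, each at its lowest located minimum at ωB97M-V/def2-TZVP//B3LYP-D3(BJ)/def2-SVP in the gas phase turned out 5.9 kcal/mol too high.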